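The reacting atoms and the groups on them can be read off the drawing of the step: `C1CC1[C@@H]1C[C@H:7]2[N:8]=[N:3][C@@H:5]1[CH:9]=[N:2]2>>C1CC1[C@@H]1C[CH:7]=[N:2][CH:9]=[CH:5]1.[N:3]#[N:8]`. The step drawn here, read from left to right, is a retro-Diels-Alder loss of dinitrogen from the bridged adduct of an azine and an alkene or allene.

Which groups sit on C5 and C7? Each of these two carbons bears one hydrogen and is a bridgehead of the bicyclic reactant `[CH:9]1=[N:2][C@H:7]2C[C@@H](C3CC3)[C@@H:5]1[N:3]=[N:8]2`. Three bridges of two atoms each join them: N3 and N8, doubly bonded to each other; C9 and N2, also doubly bonded to each other; and a saturated pair of carbons. On that saturated bridge, a methylene group stands next to C7, and the carbon next to C5 bears the cyclopropyl group.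

Which bonds are gone on the product side? Two bonds break: C5-N3 and N8-C7. The pair N3 and N8 then has no bond to carbon and stands as dinitrogen, `N#N`.

What is new on the product side? No two atoms become bonded that were unbonded in the reactant; the new bonding lies between atoms already joined. N3-N8 rises to a triple bond. C5-C9 rises to a double bond, C7-N2 rises to a double bond, and N2-C9 drops to a single bond.

What is the other product? It is `C1=C[C@H](C2CC2)CC=N1`, a six-membered ring holding one nitrogen atom. Its ring has two double bonds, joined by a single bond.

In this class one molecule becomes two; for both reaction energies the reactant side's energy is taken off the product side's: a difference between the separate, relaxed molecules of the two sides; the geometries, the harmonic frequencies and the energies all come from one level, B3LYP-D3(BJ)/def2-SVP in the gas phase; each species counts as an ideal gas at 1 atm, 298.15 K. A correction of -15.3 kcal/mol leads from this step's reaction energy of -29.9 kcal/mol in electronic energy to -45.2 kcal/mol in free energy. By itself the entropy term is -12.7 kcal/mol: each of the two products has translation and rotation of its own, where the one reactant had a single share; the rest of the correction, -2.6 kcal/mol, is zero-point energy and thermal enthalpy.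

Taking every class together, over 8,144 computed steps in which one molecule becomes two, none larger than 24 non-hydrogen atoms, the median correction is -15.1 kcal/mol, four in five from -17.1 kcal/mol to -13.3 kcal/mol; without a class to go by, the estimate is the electronic reaction energy less 15.1 kcal/mol, give or take 2.0 kcal/mol. That margin comes from the steps counted, most of which lose a small molecule, and does not hold for every class: many steps that split a molecule take off about 18 kcal/mol. Counting this class alone, 538 steps give a median correction of -15.3 kcal/mol, four in five between -15.8 kcal/mol and -14.9 kcal/mol; the step told here stands inside that range. The class's rule gives a further step's reaction energy in free energy as its electronic reaction energy less 15.3 kcal/mol, give or take 0.5 kcal/mol, that range's farthest reach from its median; both margins are on the correction between the two kinds of energy, neither on the level's own error.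

Here the rule by the count of molecules yields -45.0 kcal/mol and the calculation -45.2 kcal/mol: a gap of 0.2 kcal/mol, inside that rule's margin of 2.0 kcal/mol. With the class's median, -29.9 kcal/mol less 15.3 kcal/mol, the estimate for this step, -45.2 kcal/mol, meets the computed value to the tenth; here the class's rule comes nearer.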